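Which groups sit on the reacting atoms in `C1CC1[N+:4](=[CH2:7])[O-:6].C[N:1]=[CH2:8]>>C[N:1]1[CH2:7][N:4](C2CC2)[O:6][CH2:8]1`?

As drawn, from left to right, this step is a 1,3-dipolar cycloaddition of a nitrone to an imine.

What does the nitrone bring? Its central atom N4 carries a cyclopropyl group, a three-membered carbon ring joined through one of its carbons, and bears the formal positive charge. N4 is double-bonded to C7, a methylene end with two hydrogens and no other substituent. O6 is bonded to N4 alone and bears the formal negative charge.

What does the imine bring? Its nitrogen N1 carries a methyl group and is double-bonded to C8, a second methylene end. The molecule is neutral as drawn, and the methyl group is its one substituent.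

Which atoms of one molecule pair with which atoms of the other? C7 and O6 are the two ends of the three-atom unit of the nitrone, and N1 and C8 are the two ends of the double bond of the imine. The C7-N1 bond forms, and the O6-C8 bond forms.

What becomes of the double bonds? C7-N4 drops to a single bond, and N1-C8 drops to a single bond. Each of these pairs of atoms stays bonded, and neither molecule loses an atom.

What is new in the product `C[N:1]1[CH2:8][O:6][N:4](C2CC2)[CH2:7]1`? A five-membered ring closes through N1, C7, N4, O6 and C8, and it holds the two new bonds. N4 bears the cyclopropyl group and N1 the methyl group, both as neutral ring nitrogens, and the formal charges of the nitrone are gone.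

On geometries from B3LYP-D3(BJ)/def2-SVP throughout: electronic energies in the gas phase, with barriers from the separated molecules.

This step's barrier reads 11.1 kcal/mol at M06-2X/def2-TZVP and 10.9 kcal/mol at ωB97M-V/def2-TZVP, a move by -0.2 kcal/mol. For that change the class's median is -0.6 kcal/mol over 47 steps computed alike; eight of ten lie between -1.1 kcal/mol and -0.2 kcal/mol; this step lies at the upper edge of that span. For a next step of this class computed alike: add the class's median to the barrier at M06-2X/def2-TZVP and allow for 0.5 kcal/mol: in eight of ten or more of these steps the sum lay that near the barrier at ωB97M-V/def2-TZVP. On this step itself 11.1 kcal/mol with the median added gives 10.5 kcal/mol, 0.4 kcal/mol from the 10.9 kcal/mol at ωB97M-V/def2-TZVP: within that allowance; taken as it is, the barrier at M06-2X/def2-TZVP misses that at ωB97M-V/def2-TZVP by 0.2 kcal/mol; this step is one of the 47 steps counted.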